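`N#CC[C:3](CC#N)=[S+:6][O-:1].c1coc(C[C:5]#[CH:2])n1`

The ring of reacting atoms at the saddle point has five members, C3, S6, O1, C5 and C2, and the labels belong to this drawing of the step: `N#CC[C:3](CC#N)=[S+:6][O-:1].c1coc(C[C:5]#[CH:2])n1>>N#CC[C:3]1(CC#N)[S:6][O:1][C:5](Cc2ncco2)=[CH:2]1`.

On the left, C3 carries two methylene groups, each ending in a cyano group, and stands double-bonded to S6. S6 bears a formal positive charge and holds O1, which bears a formal negative charge. The partner has a triple bond between C5 and C2. C2 bears a hydrogen, and C5 bears the methylene group that leads to a small ring holding oxygen and nitrogen. On the right, two bonds have formed, C3-C2 and O1-C5, and the five labelled atoms are closed into a ring. C3-S6 drops to a single bond, and C2-C5 drops to a double bond. The step drawn here, read from left to right, is a 1,3-dipolar cycloaddition of a sulfine (a thiocarbonyl oxide) to an alkyne.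

Where do the structures come from? The saddle point and the minima on both sides were optimised at B3LYP-D3(BJ)/def2-SVP. Every other level named here is a single point on those optimised structures. How high is the barrier at the geometry's own level, and what does each other level give?

Take the geometry's own level to begin with. Barriers are counted from the separated molecules; unless something else is named they are given in electronic energy, in the gas phase, at B3LYP-D3(BJ)/def2-SVP. The step has a barrier in electronic energy above the separated molecules at B3LYP-D3(BJ)/def2-SVP in the gas phase that comes to 6.9 kcal/mol. Across the step the calculation finds a reaction energy of -68.4 kcal/mol in electronic energy between the separate, relaxed molecules of the two sides at B3LYP-D3(BJ)/def2-SVP in the gas phase.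

What does B3LYP/def2-SVP give on these structures? On the same geometries it yields a barrier in electronic energy above the separated molecules at B3LYP/def2-SVP//B3LYP-D3(BJ)/def2-SVP in the gas phase that comes to 17.3 kcal/mol. For the two sides it yields a reaction energy of -59.9 kcal/mol in electronic energy between the separate, relaxed molecules of the two sides at B3LYP/def2-SVP//B3LYP-D3(BJ)/def2-SVP in the gas phase. Going from B3LYP-D3(BJ)/def2-SVP to B3LYP/def2-SVP//B3LYP-D3(BJ)/def2-SVP, in electronic energy in the gas phase, raises the barrier, counted from the separated molecules, by 10.4 kcal/mol.

The next question concerns the basis set: what comes out at B3LYP-D3(BJ)/def2-TZVP? The calculation arrives at a barrier in electronic energy above the separated molecules at B3LYP-D3(BJ)/def2-TZVP//B3LYP-D3(BJ)/def2-SVP in the gas phase that comes to 15.4 kcal/mol. The two sides stand apart by a reaction energy of -50.3 kcal/mol in electronic energy between the separate, relaxed molecules of the two sides at B3LYP-D3(BJ)/def2-TZVP//B3LYP-D3(BJ)/def2-SVP in the gas phase. Going from B3LYP-D3(BJ)/def2-SVP to B3LYP-D3(BJ)/def2-TZVP//B3LYP-D3(BJ)/def2-SVP, in electronic energy in the gas phase, raises the barrier, counted from the separated molecules, by 8.6 kcal/mol.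

Now the other functional, beginning with M06-2X/6-31G(d): what comes out on the same geometries? It comes out with a barrier in electronic energy above the separated molecules at M06-2X/6-31G(d)//B3LYP-D3(BJ)/def2-SVP in the gas phase that comes to 9.9 kcal/mol. Its figure for the two sides is a reaction energy of -72.7 kcal/mol in electronic energy between the separate, relaxed molecules of the two sides at M06-2X/6-31G(d)//B3LYP-D3(BJ)/def2-SVP in the gas phase. Going from B3LYP-D3(BJ)/def2-SVP to M06-2X/6-31G(d)//B3LYP-D3(BJ)/def2-SVP, in electronic energy in the gas phase, raises the barrier, counted from the separated molecules, by 3.0 kcal/mol.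

What remains is M06-2X/def2-TZVP. Here the step has a barrier in electronic energy above the separated molecules at M06-2X/def2-TZVP//B3LYP-D3(BJ)/def2-SVP in the gas phase that comes to 18.4 kcal/mol. On the same geometries the two sides come out with a reaction energy of -56.4 kcal/mol in electronic energy between the separate, relaxed molecules of the two sides at M06-2X/def2-TZVP//B3LYP-D3(BJ)/def2-SVP in the gas phase. Going from B3LYP-D3(BJ)/def2-SVP to M06-2X/def2-TZVP//B3LYP-D3(BJ)/def2-SVP, in electronic energy in the gas phase, raises the barrier, counted from the separated molecules, by 11.5 kcal/mol.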